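Question: what does exchanging one methyl group for a methylthio group do to the barrier for loss of dinitrogen from `CS[C@@]1(C)C[C@H:3]2[CH:7]=[N:8][C@:2]1(C)[N:6]=[N:4]2` and `CC1(C)C[C@H:3]2[CH:7]=[N:8][C@:2]1(C)[N:6]=[N:4]2`? As drawn, C2 carries a methyl group and is bonded to N6, N8 and a ring carbon that bears the varied group. C3 carries a hydrogen and is bonded to N4, C7 and a ring methylene. On the ring carbon beside C2, the methylthio member has one methylthio and one methyl group, and the methyl member has two methyl groups. That ring carbon keeps all its bonds, and the varied group stands next to C2. The two bonds C2-N6 and N4-C3 break, and N4 and N6 leave as dinitrogen. C2-N8 and C3-C7 rise to a double bond, N4-N6 rises to a triple bond, and C7-N8 drops to a single bond.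

The forecaster expected C2 to pick up some cationic or radical character at the transition state. The forecaster reasoned that a carbon-sulfur bond beside that centre should donate to it better than a carbon-carbon bond to a methyl group. It reasoned that the polarizable sulfur should also lend some stabilization through space. It expected weak withdrawal by the methylthio group through the sigma bonds to work against this, but it judged that effect small. The forecaster concluded that the methylthio member would have the lower barrier, and it guessed the size of the gap too.

The level is ωB97M-V/def2-TZVP//B3LYP-D3(BJ)/def2-SVP in the gas phase and the energies are given in electronic energy, unless something else is named; a barrier is counted from the reactant at its lowest located minimum. On the direction of the effect, the blind forecast that the methylthio member would have the lower barrier holds: the barrier in electronic energy above the reactant at its lowest located minimum at ωB97M-V/def2-TZVP//B3LYP-D3(BJ)/def2-SVP in the gas phase for the methyl member, 10.1 kcal/mol, is higher than that for the methylthio member, 8.9 kcal/mol. The blind forecast of 1.2 kcal/mol for the gap by which the methylthio member would lie below the other, both barriers taken in electronic energy above the reactant at its lowest located minimum at ωB97M-V/def2-TZVP//B3LYP-D3(BJ)/def2-SVP in the gas phase, came out exactly right, which counts as a hit. In the calculation, the barrier in electronic energy above the reactant at its lowest located minimum at ωB97M-V/def2-TZVP//B3LYP-D3(BJ)/def2-SVP in the gas phase of the methylthio member lies 1.2 kcal/mol below that of the methyl member.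

The transition states come next. Bond orders are Wiberg bond orders in the IAO basis, at B3LYP-D3(BJ)/def2-SVP. The varied group stands next to C2, and the bond to ask about is C2-N6, then N4-C3. The methylthio member shows lengths of 1.81 Å for C2-N6 and 1.80 Å for N4-C3 at the transition state of the methylthio member, and the methyl member shows lengths of 1.80 Å for C2-N6 and 1.83 Å for N4-C3 at the transition state of the methyl member. The two members are about the same in the C2-N6 distance, the share of its change in bond order that C2-N6 has made and the share of its change in bond order that N4-C3 has made, all at the transition state. Within each member, C2-N6 and N4-C3 are about equally far along at the transition state of the methylthio member, and at the transition state of the methyl member, N4-C3 and C2-N6 are about equally far along. On the position along the path, the transition state is early in both members.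

At the end of the step, with dinitrogen gone, the reaction energy in electronic energy between the separate, relaxed molecules of the two sides at ωB97M-V/def2-TZVP//B3LYP-D3(BJ)/def2-SVP in the gas phase for the methylthio member, -37.3 kcal/mol, is lower than that for the methyl member, -35.0 kcal/mol. For the level used for the geometries, the barrier in electronic energy above the reactant at its lowest located minimum at B3LYP-D3(BJ)/def2-SVP in the gas phase for the methylthio member, 5.7 kcal/mol, is lower than that for the methyl member, 6.8 kcal/mol.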